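Which bonds does this step make and change, and what molecule does it give? In `O=[N+]([O-])c1ccc([C:7]#[N+:1][N-:8][CH:6]=[CH2:5])cc1>>O=[N+]([O-])c1ccc([C:7]2=[N:1][N:8]=[CH:6][CH2:5]2)cc1`, a para-nitrophenyl ring sits on C7, and a vinyl group sits on N8, with C6 as its inner carbon and C5 as its methylene end. As drawn, from left to right, this step is a 1,5-electrocyclisation of an N-vinyl nitrile imine. The nitro group stands para to C7 on the benzene ring. C5 carries two hydrogens and C6 carries one, and neither carbon carries a substituent. The reactant is an open chain from C7 to C5, neutral as a whole; beside the formal charges of the nitro group, N1 carries a formal positive charge and N8 a formal negative one. The product is a five-membered ring of C7, N1, N8, C6 and C5, with its two nitrogens adjacent and the nitrophenyl ring as a substituent on C7. The one new bond is C7-C5, which joins the two ends of the chain and closes that ring. No bond breaks outright as drawn. C7-N1, triple on the reactant side, is double on the product side. N8-C6 rises to a double bond, and C6-C5 drops to a single bond. The formal charges on N1 and N8 are absent from the product, which carries formal charges only in the nitro group. Both reaction energies are differences between the reactant and the product, each at its lowest located minimum, product side less reactant side; a single level serves throughout, B3LYP-D3(BJ)/def2-SVP in the gas phase, for geometries and harmonic frequencies too; in this class one molecule becomes another. The electronic reaction energy of this step, -37.5 kcal/mol, becomes -36.0 kcal/mol with zero-point energy: the correction amounts to +1.5 kcal/mol. With the count of molecules unchanged no vibration is won from free motion or lost to it; each vibration holds zero-point energy even at absolute zero, and the correction comes from how stiff the vibrations are on either side. Over all 14,077 computed steps in which one molecule becomes another, whatever their class, none larger than 26 non-hydrogen atoms, the corrections have their median at 0.0 kcal/mol; -0.9 kcal/mol to +1.8 kcal/mol holds four in five; for a step whose class is not counted, that gives: the electronic reaction energy as it stands, margin 1.8 kcal/mol. Counting this class alone, 133 steps give a median correction of +1.5 kcal/mol, four in five between +1.2 kcal/mol and +1.7 kcal/mol; this step lies inside that range. To estimate the reaction energy with zero-point energy of a further step of this class, add 1.5 kcal/mol to its electronic reaction energy and allow 0.3 kcal/mol (how far that range reaches from its median); both margins are on the correction between the two kinds of energy, neither on the level's own error. Here the rule by the count of molecules leaves -37.5 kcal/mol as it stands, and the calculation gives -36.0 kcal/mol: a gap of 1.5 kcal/mol, inside that rule's margin of 1.8 kcal/mol. With the class's median, -37.5 kcal/mol plus 1.5 kcal/mol, the estimate for this step, -36.0 kcal/mol, meets the computed value to the tenth; here the class's rule comes nearer. B3LYP-D3(BJ)/def2-SVP puts this step's electronic reaction energy too high: on the same geometries ωB97M-V/def2-TZVP gives -50.7 kcal/mol.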